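How high is the barrier for this boron shift around a five-membered ring, and how much does that number depend on the level of theory?

Let us start from the drawing: `COC(=O)C[C:9]1=[CH:5][C@H:8]([B:1](C)C)[CH:6]=[CH:3]1>>COC(=O)C[C:9]1=[CH:3][C@@H:6]([B:1](C)C)[CH:8]=[CH:5]1`. The ring has five carbons: C9, C5, C8, C6 and C3. On C8 sit one hydrogen and the boron atom B1, which carries two methyl groups. C6 is bonded to C8 and carries one hydrogen, and C5 and C3 carry one hydrogen each. C9 is the one ring carbon with a substituent other than boron: a methylene group that leads to the methyl ester.

Now compare the two sides. B1-C8 breaks and B1-C6 forms. C8-C5 rises to a double bond, and so does C3-C9. C6-C3 drops to a single bond, and so does C9-C5.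

As drawn, from left to right, this step is a [1,5]-sigmatropic shift of a boryl group around a cyclopentadiene ring.

The two sides of this step are mirror images of one molecule, which a drawing without stereo marks does not show: the step is degenerate.

The saddle point and the minima on both sides were optimised at B3LYP-D3(BJ)/def2-SVP, and each of the other levels is a single point on those geometries. This leaves three questions open. How high does the saddle point stand above the reactant? How far does that number differ from one level to another? What energy separates the two sides at each level?

One convention comes ahead of any energy: barriers are counted from the reactant at its lowest located minimum; unless something else is named they are given in electronic energy, in the gas phase, at B3LYP-D3(BJ)/def2-SVP.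

The calculation assigns the step a 4.7 kcal/mol barrier in electronic energy above the reactant at its lowest located minimum at B3LYP-D3(BJ)/def2-SVP in the gas phase. The first single point gives a 2.5 kcal/mol barrier in electronic energy above the reactant at its lowest located minimum at M06-2X/6-31G(d)//B3LYP-D3(BJ)/def2-SVP in the gas phase. Next in the series stands a 4.8 kcal/mol barrier in electronic energy above the reactant at its lowest located minimum at ωB97X-D/6-311+G(d,p)//B3LYP-D3(BJ)/def2-SVP in the gas phase. The series closes with a 4.1 kcal/mol barrier in electronic energy above the reactant at its lowest located minimum at ωB97M-V/def2-TZVP//B3LYP-D3(BJ)/def2-SVP in the gas phase.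

Now the two sides of the step. On the geometry's own level, the calculation finds a reaction energy in electronic energy between the separate, relaxed molecules of the two sides at B3LYP-D3(BJ)/def2-SVP in the gas phase that comes to 0.0 kcal/mol. The first single point yields a reaction energy in electronic energy between the separate, relaxed molecules of the two sides at M06-2X/6-31G(d)//B3LYP-D3(BJ)/def2-SVP in the gas phase that comes to 0.0 kcal/mol. Next comes a reaction energy in electronic energy between the separate, relaxed molecules of the two sides at ωB97X-D/6-311+G(d,p)//B3LYP-D3(BJ)/def2-SVP in the gas phase that comes to 0.0 kcal/mol. The series closes with a reaction energy in electronic energy between the separate, relaxed molecules of the two sides at ωB97M-V/def2-TZVP//B3LYP-D3(BJ)/def2-SVP in the gas phase that comes to 0.0 kcal/mol.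

Finally, let us set each single-point barrier against the geometry's own level, keeping the same order. Starting with the first, going from B3LYP-D3(BJ)/def2-SVP to M06-2X/6-31G(d)//B3LYP-D3(BJ)/def2-SVP, in electronic energy in the gas phase, lowers the barrier, counted from the reactant at its lowest located minimum, by 2.2 kcal/mol. For the second, going from B3LYP-D3(BJ)/def2-SVP to ωB97X-D/6-311+G(d,p)//B3LYP-D3(BJ)/def2-SVP, in electronic energy in the gas phase, moves the barrier, counted from the reactant at its lowest located minimum, by 0.1 kcal/mol, which counts as about the same. For the third, going from B3LYP-D3(BJ)/def2-SVP to ωB97M-V/def2-TZVP//B3LYP-D3(BJ)/def2-SVP, in electronic energy in the gas phase, moves the barrier, counted from the reactant at its lowest located minimum, by 0.6 kcal/mol, which counts as about the same.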